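The two reactions as drawn are `O=[S:4]1(=O)[CH2:9][CH:2]=[CH:6][C@H:1]1c1ccc(Br)cc1>>O=[S:4]=O.Brc1ccc(/[CH:1]=[CH:6]/[CH:2]=[CH2:9])cc1` and `O=[S:4]1(=O)[CH2:9][CH:2]=[CH:6][C@H:1]1c1ccccn1>>O=[S:4]=O.c1ccc(/[CH:1]=[CH:6]/[CH:2]=[CH2:9])nc1`.

Taken from left to right as drawn, the one reaction is a cheletropic loss of sulfur dioxide from a 3-sulfolene to a diene and so is the other.

The single change between the two structures is the group on C1: a 4-bromophenyl ring in the 4-bromophenyl member, a 2-pyridyl ring in the 2-pyridyl member. On the left-hand side of each reaction stands one molecule, a five-membered ring with a sulfur atom that bears two oxygens. The ring runs from S4 through C9, C2 and C6 to C1 and back to S4, with C2 and C6 joined by a double bond. On the right-hand side stand two molecules: sulfur dioxide, which holds S4, and a diene, an open chain of C1, C6, C2 and C9. For both members alike, C9-S4 and C1-S4 break. C9-C2 rises to a double bond. C6-C1 rises to a double bond, drawn trans. C2-C6 drops to a single bond. The changed group sits on C1 on each side, an atom whose bonds change: on the left-hand side C1 is bonded to S4, on the right-hand side it is a chain end bonded doubly to C6. In the 4-bromophenyl member the bromine lies para to the ring carbon bonded to C1; in the 2-pyridyl member the ring nitrogen is next to that ring carbon.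

Which member has the lower, that is the more negative, reaction energy is said only for differences above 1.0 kcal/mol; the four reaction energies are electronic energies, computed for the gas phase; a reaction energy is, for both members, the difference between the separate, relaxed molecules of the two sides, left-hand side subtracted from right-hand side; at neither level is a structure relaxed again: reactants and products stand as optimised at B3LYP-D3(BJ)/def2-SVP.

For the reaction energy at B3LYP-D3(BJ)/def2-SVP the calculation returns 3.4 kcal/mol for the 4-bromophenyl member and 2.7 kcal/mol for the 2-pyridyl member, 0.7 kcal/mol from each other: no lower member is named.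

The 4-bromophenyl member has a reaction energy of 7.4 kcal/mol at B3LYP-D3(BJ)/def2-TZVP, the 2-pyridyl member one of 6.2 kcal/mol; the difference comes to 1.2 kcal/mol, and the lower value belongs to the 2-pyridyl member.

Subtracting the 4-bromophenyl member's reaction energy from the 2-pyridyl member's gives the energy of a formal exchange: the 2-pyridyl member's reaction forwards, the 4-bromophenyl member's backwards.

As the level changes, the 4-bromophenyl member's reaction energy shifts by +4.0 kcal/mol, the 2-pyridyl member's by +3.5 kcal/mol; the difference between the two changes by 0.5 kcal/mol, from -0.7 kcal/mol to -1.2 kcal/mol.

In this class, where 397 pairs of 293 reactions are counted, the median sizes are 4.3 kcal/mol for the shift of a reaction energy and 0.5 kcal/mol for the change of a difference; in eight pairs out of ten the change stays at 1.1 kcal/mol or less; for the 300 pairs that can be ranked at B3LYP-D3(BJ)/def2-SVP, the ranking at B3LYP-D3(BJ)/def2-TZVP is the same in 274, reversed in none and too close to call in 26; this pair was itself counted.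

For a pair of the class that was not counted, no correction is applied: the difference at B3LYP-D3(BJ)/def2-SVP is taken over at B3LYP-D3(BJ)/def2-TZVP, and eight times out of ten that misses by 1.1 kcal/mol or less; in 274 of the 300 ranked pairs the lower member stays the same; the 0.5 kcal/mol of a difference compares with 4.3 kcal/mol for a reaction energy on its own: at least double; the counts compare one setting with the other and give no verdict on either level.

The rule, applied to this pair, misses by 0.5 kcal/mol, within the 1.1 kcal/mol allowed; at B3LYP-D3(BJ)/def2-SVP no lower member can be named, while at B3LYP-D3(BJ)/def2-TZVP the 2-pyridyl member lies lower.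

How often such an estimate holds was counted on some computed cases of the class; for further cases it may hold less often.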